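In `O=[C:9](O)[NH:8][CH2:7][O:2]O>>[NH:8]=[CH2:7].O=[C:9](O)[O:2]O`, C9-O2 is the new bond that forms. N8-C9 and C7-O2 are the bonds that break. The steps of one class all share one pattern of changing bonds between the same elements; in this step a carbon-oxygen bond forms, a carbon-nitrogen bond breaks, a carbon-oxygen bond breaks and a carbon-nitrogen single bond becomes a double bond; the members are steps that start from one molecule, taken from two public data sets and computed anew. Membership goes by the changing bonds and by which of them share an atom, not by what else the molecule bears; the largest member has 10 non-hydrogen atoms. The single reactant is an open-chain carbamic acid. C9 is its acid carbon: it carries a carbonyl oxygen and a hydroxyl group, and its third bond runs to N8. N8 bears one hydrogen and links C9 to C7, a methylene carbon. C7 carries O2, the inner oxygen of a hydroperoxide group, whose outer oxygen bears the terminal hydrogen. Along the chain, C7 and N8 stand between O2 and C9. In the step, O2 changes its carbon: C9-O2 forms and C7-O2 breaks. N8-C9 breaks in the same step, and C7-N8 rises to a double bond. At the saddle point the reacting atoms C7, N8, C9 and O2 form a ring of four atoms. Two molecules result. One is an imine, with the new double bond between C7, which bears two hydrogens, and N8, which bears one. The other is a peroxy acid, in which C9 bears O2 where N8 stood. The two barriers are taken from the minimum at the reactant end of the path; one level serves throughout, B3LYP-D3(BJ)/def2-SVP in the gas phase, for geometries and harmonic frequencies too; in this class one molecule passes through the saddle point. At absolute zero the vibrations still hold energy, the zero-point energy; its change up to the saddle point corrects the electronic barrier. This step has an electronic barrier of 69.5 kcal/mol; with zero-point energy it stands at 66.8 kcal/mol: a correction of -2.7 kcal/mol. Among 134 steps of this class the correction runs from -4.0 kcal/mol to -2.3 kcal/mol in four cases of five, with -3.2 kcal/mol as its median; the step told here lies inside that range. An estimate for a further step of the class: its electronic barrier with 3.2 kcal/mol taken off, give or take 0.9 kcal/mol; at least four counted steps in five bear that out. Checked on this step itself: 66.3 kcal/mol from the rule, 66.8 kcal/mol from the calculation, a distance of 0.5 kcal/mol, inside the margin.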